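In `C[S@:6](=[O:7])[C:9]1([CH3:2])CCC1`, S6 carries a methyl group, the oxygen O7 and the ring carbon C9. C9 is a member of a four-membered ring and also bears the methyl carbon C2, and H2 is one of the hydrogens on C2. The step as drawn is `C[S@:6](=[O:7])[C:9]1([CH3:2])CCC1>>C[S:6][OH:7].C1C[C:9](=[CH2:2])C1`. As drawn, from left to right, this step is a sulfoxide syn elimination.

Reading the two sides, H2-O7 forms, while H2-C2 and C9-S6 break. C2-C9 rises to a double bond in the ring product, and S6-O7 drops to a single bond. The sulfur fragment leaves with H2 now on its oxygen.

The saddle point of this step and the minima on both sides were optimised at B3LYP-D3(BJ)/def2-SVP in gas phase. Every other level here is a single point on those geometries. Two questions stand open. How high is the barrier at each level, and what separates each single point from the geometry's own level?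

Take the height of the saddle point above the sulfoxide. Unless something else is named, an energy here is an electronic energy at B3LYP-D3(BJ)/def2-SVP in the gas phase and a barrier is counted from the reactant at its lowest located minimum. The geometry's own level gives a 26.7 kcal/mol barrier in electronic energy above the reactant at its lowest located minimum at B3LYP-D3(BJ)/def2-SVP in the gas phase.

What does each single point give for that same saddle point? The first one in line yields a 29.3 kcal/mol barrier in electronic energy above the reactant at its lowest located minimum at B3LYP/6-31G(d)//B3LYP-D3(BJ)/def2-SVP in the gas phase. The second brings a 37.6 kcal/mol barrier in electronic energy above the reactant at its lowest located minimum at M06-2X/def2-TZVP//B3LYP-D3(BJ)/def2-SVP in the gas phase. Staying with that basis set, the third yields a 38.8 kcal/mol barrier in electronic energy above the reactant at its lowest located minimum at ωB97M-V/def2-TZVP//B3LYP-D3(BJ)/def2-SVP in the gas phase. The fourth, with a basis set of its own, brings a 33.7 kcal/mol barrier in electronic energy above the reactant at its lowest located minimum at ωB97X-D/6-311+G(d,p)//B3LYP-D3(BJ)/def2-SVP in the gas phase.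

Now the end of the path: what energy lies between the sulfoxide and its two products, `CSO` and `C=C1CCC1`? The geometry's own level gives a 17.2 kcal/mol reaction energy in electronic energy between the separate, relaxed molecules of the two sides at B3LYP-D3(BJ)/def2-SVP in the gas phase. In the order used for the barriers, the first single point yields a 12.8 kcal/mol reaction energy in electronic energy between the separate, relaxed molecules of the two sides at B3LYP/6-31G(d)//B3LYP-D3(BJ)/def2-SVP in the gas phase. The second brings a 21.7 kcal/mol reaction energy in electronic energy between the separate, relaxed molecules of the two sides at M06-2X/def2-TZVP//B3LYP-D3(BJ)/def2-SVP in the gas phase. The third yields a 23.3 kcal/mol reaction energy in electronic energy between the separate, relaxed molecules of the two sides at ωB97M-V/def2-TZVP//B3LYP-D3(BJ)/def2-SVP in the gas phase. The fourth brings a 16.2 kcal/mol reaction energy in electronic energy between the separate, relaxed molecules of the two sides at ωB97X-D/6-311+G(d,p)//B3LYP-D3(BJ)/def2-SVP in the gas phase.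

Back at the saddle point, how wide is the gap between each single point and the level of the geometry? Set against B3LYP-D3(BJ)/def2-SVP, B3LYP/6-31G(d)//B3LYP-D3(BJ)/def2-SVP raises the barrier, counted from the reactant at its lowest located minimum, by 2.6 kcal/mol; both barriers are in electronic energy in the gas phase. For the second single point, set against B3LYP-D3(BJ)/def2-SVP, M06-2X/def2-TZVP//B3LYP-D3(BJ)/def2-SVP raises the barrier, counted from the reactant at its lowest located minimum, by 10.9 kcal/mol; both barriers are in electronic energy in the gas phase. For the third, set against B3LYP-D3(BJ)/def2-SVP, ωB97M-V/def2-TZVP//B3LYP-D3(BJ)/def2-SVP raises the barrier, counted from the reactant at its lowest located minimum, by 12.1 kcal/mol; both barriers are in electronic energy in the gas phase. And for the fourth, set against B3LYP-D3(BJ)/def2-SVP, ωB97X-D/6-311+G(d,p)//B3LYP-D3(BJ)/def2-SVP raises the barrier, counted from the reactant at its lowest located minimum, by 7.0 kcal/mol; both barriers are in electronic energy in the gas phase.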